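`CS[C:2](=[S:8])[O:1][CH2:7][CH2:4]c1ccncc1`

Six atoms make up the ring in which the bonds change at the saddle point: S8, C2, O1, C7, C4 and H4. The reaction as drawn is `CS[C:2](=[S:8])[O:1][CH2:7][CH2:4]c1ccncc1>>CS[C:2]([SH:8])=[O:1].c1cc([CH:4]=[CH2:7])ccn1`. As drawn, from left to right, this step is a Chugaev elimination.

The starting material, `CS[C:2](=[S:8])[O:1][CH2:7][CH2:4]c1ccncc1`, is a xanthate ester with a two-carbon chain on oxygen, and a pyridine ring at the end of that chain. Read it from the sulfur end. C2 is the central carbon of the xanthate. It holds S8 by a double bond, O1 by a single bond, and also carries a methylthio group, which takes no part in any bond change. O1 is joined to C7, a methylene carbon with two hydrogens of its own. C7 is joined to C4, a second methylene carbon. C4 bears H4, one other hydrogen, and the pyridine ring, attached through the ring carbon across from the nitrogen. The pyridine ring is drawn the same on both sides of the arrow.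

Now the changes. H4-C4 breaks and H4-S8 forms, so this hydrogen passes from carbon to sulfur. C7-O1 breaks, and the carbon chain parts from the oxygen. C4-C7 rises to a double bond. O1-C2 rises to a double bond, and C2-S8 drops to a single bond.

Two molecules come out of the step. What is new in `[CH2:7]=[CH:4]c1ccncc1` is the vinyl group on the pyridine ring, with one hydrogen on C4 and two on C7. What is new in `CS[C:2](=[O:1])[SH:8]` is the carbonyl group at C2 and the thiol group at S8.

Both barriers count from the reactant at its lowest located minimum, at B3LYP-D3(BJ)/def2-SVP in the gas phase, with geometries and harmonic frequencies of that level; in this class one molecule passes through the saddle point. The energy that vibrations keep at absolute zero, the zero-point energy, differs between starting point and saddle point: that difference is added. The barrier goes from 37.5 kcal/mol in electronic energy to 32.6 kcal/mol with zero-point energy: by -4.9 kcal/mol. Four in five of 109 counted reactions of the class show a correction from -5.2 kcal/mol to -3.6 kcal/mol, median -4.5 kcal/mol. Taking 4.5 kcal/mol off the electronic barrier of each of these reactions gave the one with zero-point energy to within 0.9 kcal/mol in at least four cases in five: the margin to keep. For this reaction the median correction gives 33.0 kcal/mol, the computed barrier 32.6 kcal/mol: a gap of 0.4 kcal/mol, inside the margin.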